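`O=c1o[cH:3][cH:6][cH:1][c:2]1Cl.[CH:4]#[CH:7]>>O=C1O[C@@H:3]2[CH:6]=[CH:1][C@@:2]1(Cl)[CH:4]=[CH:7]2`

`O=c1o[cH:3][cH:6][cH:1][c:2]1Cl.CS[C:7]#[CH:4]>>CS[C:7]1=[CH:4][C@:2]2(Cl)C(=O)O[C@H:3]1[CH:6]=[CH:1]2`

The pair shown is made of two reactions of a single class: each time, from left to right as drawn, a Diels-Alder reaction of a 2-pyrone with an alkyne.

One change between the two: where the hydrogen member has a hydrogen on C7, the methylthio member has a methylthio group. Left-hand side, both members: the pyrone ring with chlorine on C2, plus an alkyne whose triple-bonded carbons are C4 and C7. In the hydrogen member, C4 and C7 each carry a hydrogen. In the methylthio member, C4 carries a hydrogen and C7 carries the sulfur, which bears the methyl. Right-hand side: one bridged bicyclic lactone, with C2 and C3 as bridgeheads. Three two-atom bridges link them: C1 and C6, C4 and C7, and the carbonyl carbon with the ring oxygen. New on the right: C2-C4 and C3-C7, two bonds that form. C1-C6 rises to a double bond. C2-C1 drops to a single bond, and so does C6-C3. C4-C7, triple on the left, is a double bond on the right. Gone, as drawn: nothing; every link between two atoms on the left is still there on the right. The methylthio group sits directly on C7 on both sides, so on an atom whose bonds change: an alkyne carbon on the left, and on the right a double-bond carbon joined to C3 through the new bond.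

Reactants and products keep the structures optimised at B3LYP-D3(BJ)/def2-SVP, at whichever level their energy is computed; the four reaction energies are electronic energies, computed for the gas phase; two reaction energies within 1.0 kcal/mol of each other are too close to call; otherwise the more negative one is named as the lower; either member's reaction energy is a difference between the separate, relaxed molecules of the two sides: right-hand side less left-hand side.

The reaction energies at B3LYP/def2-SVP are -30.1 kcal/mol (the hydrogen member) and -29.5 kcal/mol (the methylthio member): a difference of 0.6 kcal/mol, too close to call.

At B3LYP-D3(BJ)/def2-SVP the hydrogen member shows a reaction energy of -36.8 kcal/mol, the methylthio member one of -38.7 kcal/mol; the methylthio member's reaction energy is the lower of the two, by 1.9 kcal/mol.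

The difference, the methylthio member's reaction energy less the hydrogen member's, is what a formal exchange would cost or give: the methylthio member's reaction forwards together with the hydrogen member's backwards.

Putting B3LYP-D3(BJ)/def2-SVP in place of B3LYP/def2-SVP shifts the hydrogen member's reaction energy by -6.7 kcal/mol and the methylthio member's by -9.2 kcal/mol; with its sign, the difference is +0.6 kcal/mol before and -1.9 kcal/mol after the change, 2.5 kcal/mol apart.

For this class the count runs over 550 pairs, which draw on 320 reactions: a pair's difference changes by a median of 1.2 kcal/mol, against 8.9 kcal/mol for a reaction energy alone, both as sizes; in eight pairs out of ten the change is 2.3 kcal/mol or less; a lower member is named at B3LYP/def2-SVP in 433 pairs; at B3LYP-D3(BJ)/def2-SVP that member stays lower in 377, gives way in 4, and the call is too close in 52; this pair is one of the pairs counted for the class.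

Looking ahead to the next pair of this class, the difference at B3LYP-D3(BJ)/def2-SVP can be put equal to the one at B3LYP/def2-SVP, a rule that is off by 2.3 kcal/mol or less eight times out of ten; in 377 of the 433 ranked pairs the lower member stays the same; a difference changes by 1.2 kcal/mol in the median, a reaction energy on its own shifts by 8.9 kcal/mol: at least twice as much; what is measured is the change of level, not the error of either level.

The rule, applied to this pair, misses by 2.5 kcal/mol, outside the 2.3 kcal/mol allowed; at B3LYP/def2-SVP no lower member can be named, while at B3LYP-D3(BJ)/def2-SVP the methylthio member lies lower.

How often such an estimate holds was counted on some computed cases of the class; for further cases it may hold less often.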